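Look first at what sits on the reacting atoms. In `C[c:2]1[n:7][n:9][cH:8][n:6][n:1]1` the six-membered ring holds two carbon atoms and four nitrogen atoms. C2 carries a methyl group and is flanked by N1 and N7. C8 carries only a hydrogen and is flanked by N6 and N9. In `[CH2:10]=[CH:5]CCC`, C5 carries a propyl group and C10 is a bare methylene end.

What has to happen? The bonds C2-C5 and C8-C10 form, so the alkene spans the ring between its two carbon atoms. No bond breaks as drawn, and all four nitrogen atoms stay in the product, `CCC[C@H:5]1[CH2:10][C@H:8]2[N:9]=[N:7][C@:2]1(C)[N:1]=[N:6]2`. C5 and C10 stay joined and become a two-carbon bridge between C2 and C8, and C5-C10 drops to a single bond. The two other bridges are N7-N9 and N1-N6, and each rises to a double bond. C2-N1, C2-N7, N6-C8 and N9-C8 drop to single bonds.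

What would one expect from these drawings alone? The forecaster reasoned that the nitrogen-rich ring would accept density from the alkene. It pictured the two new bonds forming in a single concerted event. It expected no intermediate and no shoulder, just one transition state on a path in one stage. The forecaster reasoned that the methyl group should leave C2 less electrophilic than C8. It argued that C10 would be the more accessible end of the alkene. The forecaster concluded that C8-C10 would change before C2-C5, since that pairing would unite the more electrophilic ring carbon with the more accessible alkene carbon.

How high should the barrier be? The forecaster thought that the methyl group would slightly deactivate the ring and that the alkyl alkene would be only a modest donor. And where should the transition state lie? The forecaster expected a central transition state, since the step should be strongly exothermic and should also distort both partners.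

Now follow the reaction from the reactant end. Energies are given in electronic energy at B3LYP-D3(BJ)/def2-SVP in the gas phase, unless something else is named, and a barrier is counted from the complex of the two partners. By bond order is meant the Wiberg bond order in the IAO basis, by charge the IAO charge.

Begin with the gaps between the ring carbons and the alkene carbons: at 1% of the stretch of the path in which the bonds change the electronic energy at B3LYP-D3(BJ)/def2-SVP in the gas phase is 5.9 kcal/mol above the complex of the two partners, with C2-C5 at 2.70 Å (bond order 0.05), C8-C10 at 2.61 Å (0.06).

Where along the stretch does the top of the climb come? The transition state lies at 52% of the stretch of the path in which the bonds change.

How high is that top? The calculation gives a barrier in electronic energy above the complex of the two partners at B3LYP-D3(BJ)/def2-SVP in the gas phase that comes to 15.5 kcal/mol. Beside it stands a barrier in electronic energy above the complex of the two partners at ωB97M-V/def2-TZVP//B3LYP-D3(BJ)/def2-SVP in the gas phase that comes to 17.8 kcal/mol. For the height of the climb, the blind forecast of 22.0 kcal/mol for the barrier in electronic energy above the complex of the two partners at B3LYP-D3(BJ)/def2-SVP in the gas phase came out 6.5 kcal/mol too high. The blind forecast that the transition state would be central does not hold: judged by how far the bond changes have come, the transition state is early.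

Now go on toward the product end and read the same two gaps again: at 77% of the stretch of the path in which the bonds change the electronic energy at B3LYP-D3(BJ)/def2-SVP in the gas phase is 5.9 kcal/mol above the complex of the two partners, with C2-C5 at 2.01 Å (bond order 0.63), C8-C10 at 1.77 Å (0.77).

Do the two new bonds change together or one after the other? Look at the progress of each: C8-C10 reaches half of its change at 57% of the stretch of the path in which the bonds change, and C2-C5 reaches half of its change at 64% of that stretch. The blind forecast that C8-C10 would change before C2-C5 along the path has the numbers leaning in its favour: they put C8-C10 ahead, though not by enough on every measure for a firm call.

And the overall shape of the path? The forecast that the path would run in one stage holds: along the path the bonds change in one stage.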